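Student: What has to happen for `[H]/N=C/C(=C)NC=O` to fall apart into `[H]/N=C/C=O` and `C=C=N` in one step?

Tutor: Start with the drawing, `[H]/N=[CH:6]/[C:2](=C)[NH:7][CH:4]=O`. C2 is the middle carbon: it carries a terminal methylene group, the imine carbon C6 and the nitrogen N7. N7 bears a hydrogen and the formyl carbon C4, and C4 carries the oxygen. C6 is doubly bonded to the imine nitrogen.

Now read the products. In `[H]/N=[CH:6]/[CH:4]=O` the formyl carbon is attached to the imine carbon, so C4-C6 forms. C2-C6 breaks and N7-C4 breaks, which sets the remaining fragment free. In that fragment N7-C2 rises to a double bond. The four reacting atoms C2, C6, C4 and N7 form a ring of four atoms at the transition state.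

What does that ring look like? The optimised saddle point shows lengths of 1.75 Å for C4-C6 and 1.99 Å for C2-C6 and 1.63 Å for N7-C4 at the transition state. For reference, the path starts with C2-C6 measuring 1.49 Å at the reactant end of the path and N7-C4 measuring 1.37 Å.

How far has each bond come? A word on terms: by bond order is meant the Wiberg bond order in the IAO basis, by charge the IAO charge. At the saddle point C4-C6 stands at 62% of its change in bond order at the transition state, and C2-C6 stands at 64% of its change in bond order. For the third bond, N7-C4 stands at 45% of its change in bond order. The nitrogen's other bond appears as N7-C2 with a bond order of 1.60.

Does the formyl carbon arrive at C6 while C2 is leaving it? In the calculation, along the path C4-C6 and C2-C6 change together, and the path has a single stage.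

Which motion carries the molecule over the top? The saddle point has a single imaginary frequency of 736i cm-1, and C2-C6 makes up 52% of the stretching of the three forming and breaking bonds in the imaginary mode.

How high is the climb? The convention comes beforehand: the level is B3LYP-D3(BJ)/def2-SVP in the gas phase and the energies are given in electronic energy, unless something else is named; a barrier is counted from the minimum at the reactant end of the path. The calculation finds a barrier in electronic energy above the minimum at the reactant end of the path at B3LYP-D3(BJ)/def2-SVP in the gas phase that comes to 98.8 kcal/mol. Where does the step end? It closes with a 40.6 kcal/mol reaction energy in electronic energy between the minima at the two ends of the path at B3LYP-D3(BJ)/def2-SVP in the gas phase.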